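At the reactant end of the path stand two partners, and the reaction as drawn is `[CH2:3]=[CH:4][O-:5].CCO[C:1]1=[CH:2][C:7](=[O:10])CCC1>>CCO[C@:1]1([CH2:3][CH:4]=[O:5])CCC[C:7]([O-:10])=[CH:2]1`. The first partner, `[CH2:3]=[CH:4][O-:5]`, has three heavy atoms: the methylene end C3 is double-bonded to C4, and C4 carries O5, which bears the formal negative charge. The second partner, `CCO[C:1]1=[CH:2][C:7](=[O:10])CCC1`, is built on a six-membered carbon ring that carries an ethoxy group and a carbonyl oxygen. In that ring C1 carries the ethoxy group and is double-bonded to C2, C2 is singly bonded to C7, and C7 is double-bonded to O10. The other three ring positions are methylene groups. On the product side, `CCO[C@:1]1([CH2:3][CH:4]=[O:5])CCC[C:7]([O-:10])=[CH:2]1`, C1 has four single bonds: to the ethoxy oxygen, to C2, to C3 and to a ring methylene group. The new side chain ends in C4, which is double-bonded to O5, while O10 now bears the formal negative charge. The ethoxy group stays attached on both sides, and the three ring methylene groups stay as drawn.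

One bond forms, C3-C1. Reading the two sides against each other, C3-C4 drops to a single bond, C4-O5 rises to a double bond, C1-C2 drops to a single bond, C2-C7 rises to a double bond and C7-O10 drops to a single bond. The formal negative charge thus passes from O5 to O10.

The step drawn here, read from left to right, is a Michael addition of an enolate or phenolate through carbon. Along the path the bonds change in one stage. By bond order is meant the Wiberg bond order in the IAO basis, by charge the IAO charge. What follows is electronic energy at B3LYP-D3(BJ)/ma-def2-SVP (with p functions on hydrogen) in a conductor-like polarizable continuum model of dimethyl sulfoxide wherever nothing else is named, with each barrier counted from the complex of the two partners; the geometries were optimised in that medium too.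

The atoms to watch on the path are C3 and C1. 26% into the stretch of the path in which the bonds change, the electronic energy at B3LYP-D3(BJ)/ma-def2-SVP (with p functions on hydrogen) in a conductor-like polarizable continuum model of dimethyl sulfoxide stands at 9.6 kcal/mol above the complex of the two partners; C3-C1 is 2.42 Å long (bond order 0.17).

Where does the transition state lie? The transition state lies at 50% of the stretch of the path in which the bonds change. How far have the bond changes come there? Judged by how far the bond changes have come, the transition state is central. How high is that transition state? The climb to it comes out as a barrier of 12.5 kcal/mol in electronic energy above the complex of the two partners at B3LYP-D3(BJ)/ma-def2-SVP (with p functions on hydrogen) in a conductor-like polarizable continuum model of dimethyl sulfoxide. Beside it stands a barrier of 16.8 kcal/mol in electronic energy above the complex of the two partners at ωB97M-V/def2-TZVP//B3LYP-D3(BJ)/ma-def2-SVP (with p functions on hydrogen) in a conductor-like polarizable continuum model of dimethyl sulfoxide. At which point of the path does the new bond stand midway in its change? C3-C1 reaches half of its change at 52% of the stretch of the path in which the bonds change.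

The path goes on, with C3 and C1 again in view. 99% into the stretch of the path in which the bonds change, the electronic energy at B3LYP-D3(BJ)/ma-def2-SVP (with p functions on hydrogen) in a conductor-like polarizable continuum model of dimethyl sulfoxide stands at 3.4 kcal/mol above the complex of the two partners; C3-C1 is 1.61 Å long (bond order 0.90). At 99% of that stretch the path is not yet at its end: the energy there lies 2.6 kcal/mol above the minimum at the product end of the path. The step as a whole carries a reaction energy of 0.8 kcal/mol in electronic energy between the minima at the two ends of the path at B3LYP-D3(BJ)/ma-def2-SVP (with p functions on hydrogen) in a conductor-like polarizable continuum model of dimethyl sulfoxide.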